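`C[C:2](=[CH2:5])[CH2:6][S@@:7](C)=[N:9]S(=O)(=O)C#N`

S7 carries a methyl group, the methylene C6 and a double bond to N9. N9 bears a sulfonyl group whose sulfur holds a cyano group. C6 is joined to C2, which holds a methyl group and a double bond to the methylene end C5. The reaction as drawn is `C[C:2](=[CH2:5])[CH2:6][S@@:7](C)=[N:9]S(=O)(=O)C#N>>C[C:2]([CH2:5][N:9](S(=O)(=O)C#N)[S:7]C)=[CH2:6]`.

As drawn, from left to right, this step is a [2,3] rearrangement of an allyl sulfilimine to an N-allyl sulfenamide.

As drawn, C5-N9 forms and C6-S7 breaks, while C2-C6 rises to a double bond and both C5-C2 and S7-N9 drop to single bonds.

From the structures one would expect a concerted passage around the cycle of C5, C2, C6, S7 and N9. The forecaster concluded that the path should run in one stage, with a single transition state and no intermediate. The forecaster reasoned that a hypervalent sulfilimine would give way to a neutral sulfenamide with a normal carbon-nitrogen bond, and it expected a clearly exothermic step with an early transition state. The forecaster argued that the weak C6-S7 bond should stretch before C5-N9 tightens, because the allyl fragment would detach as an incipient allyl cation. The forecaster reasoned that a facile cyclic topology should favour the step, while the cyanosulfonyl group should raise the barrier by making N9 a weaker nucleophile toward C5.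

For the numbers that come next, the level is B3LYP-D3(BJ)/def2-SVP in the gas phase, the energies are given in electronic energy and a barrier is counted from the minimum at the reactant end of the path, unless something else is named. The bond orders are of Wiberg's kind, in the IAO basis and the charges are IAO charges.

The atoms to watch are C5 and N9, along with C6 and S7. 1% of the way along the stretch of the path in which the bonds change, the electronic energy at B3LYP-D3(BJ)/def2-SVP in the gas phase lies 9.8 kcal/mol above the minimum at the reactant end of the path; C5-N9 measures 2.93 Å (bond order 0.02), C6-S7 measures 1.95 Å (0.78).

Where does the transition state lie? The transition state comes at 45% of the stretch of the path in which the bonds change. The blind forecast that the transition state would be early holds: early or late is judged here by the bond orders: on average the two forming and breaking bonds have come 38% of their way at the transition state (early under 40%, late over 60%), which makes it early; the place on the way, in per cent of the stretch, is a second measure.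

How high is the climb? The calculation finds a barrier of 26.8 kcal/mol in electronic energy above the minimum at the reactant end of the path at ωB97M-V/def2-TZVP//B3LYP-D3(BJ)/def2-SVP in the gas phase. Beside it stands a barrier of 17.0 kcal/mol in electronic energy above the minimum at the reactant end of the path at B3LYP-D3(BJ)/def2-SVP in the gas phase. The blind forecast of 21.0 kcal/mol for the barrier in electronic energy above the minimum at the reactant end of the path at B3LYP-D3(BJ)/def2-SVP in the gas phase was 4.0 kcal/mol too high.

Do C5-N9 and C6-S7 change together or one after the other? At the transition state, C6-S7 is further along than C5-N9. C6-S7 reaches half of its change at 41% of the stretch of the path in which the bonds change, and C5-N9 reaches half of its change at 69% of that stretch. The blind forecast that C6-S7 would change before C5-N9 along the path holds: along the path C5-N9 lags behind C6-S7.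

C5-N9 and C6-S7 come up once more. 49% of the way along the stretch of the path in which the bonds change, the electronic energy at B3LYP-D3(BJ)/def2-SVP in the gas phase lies 16.9 kcal/mol above the minimum at the reactant end of the path; C5-N9 measures 2.35 Å (bond order 0.25), C6-S7 measures 2.49 Å (0.35).

The path goes on beyond the point at 49% of that stretch: the energy there is still 37.7 kcal/mol above the minimum at the product end of the path. The step comes out with a reaction energy of -20.8 kcal/mol in electronic energy between the minima at the two ends of the path at B3LYP-D3(BJ)/def2-SVP in the gas phase.

And the shape of the path as a whole? The blind forecast that the path would run in one stage holds: the path runs in one stage. Oxidised sulfur needs a larger basis than def2-SVP. B3LYP-D3(BJ)/def2-SVP puts this step's reaction energy too low: on the same geometries ωB97M-V/def2-TZVP gives -12.7 kcal/mol.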